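`COC(=O)C[N+:4](=[CH2:8])[O-:5].FC(F)(F)[CH:6]=[CH2:3]>>COC(=O)C[N:4]1[CH2:8][C@H:6](C(F)(F)F)[CH2:3][O:5]1`

`COC(=O)C[N+:4](=[CH2:8])[O-:5].CO[CH:6]=[CH2:3]>>COC(=O)C[N:4]1[CH2:8][C@@H:6](OC)[CH2:3][O:5]1`

As drawn, from left to right, either reaction is a 1,3-dipolar cycloaddition of a nitrone to an alkene.

The nitrone is the same in both reactions: a methyl ester group stands on a methylene that is bonded to N4, which also carries O5 and the methylene end C8. As drawn, N4 has a formal positive charge, O5 has a formal negative charge, and C8-N4 is a double bond. The partner in each reaction is an alkene with the double bond C6-C3, in which C3 is a methylene end and C6 bears the one substituent. In both the trifluoromethyl member and the methoxy member, two bonds form: C8-C6 is a new bond at the carbon end of the nitrone, and O5-C3 is a new bond at its oxygen end. C8-N4 drops to a single bond, and C6-C3 drops to a single bond. The one group that is changed stands on C6: a trifluoromethyl group, attached through its carbon, in the trifluoromethyl member, and a methoxy group, attached through its oxygen, in the methoxy member. It sits directly on an atom of the new bond C8-C6. Each product is a neutral five-membered ring of N4, C8, C6, C3 and O5, with the ester-bearing methylene on N4 and the changed group on the stereocentre C6.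

Two barriers that lie 1.0 kcal/mol or less apart count as too close to call; the zero of both barriers is the separated molecules; electronic energy and the gas phase apply to every barrier here; one set of geometries, from B3LYP-D3(BJ)/def2-SVP, serves both levels. Each member's transition state is the exo one; the endo paths are not compared here. At B3LYP-D3(BJ)/def2-SVP one finds a barrier of 2.5 kcal/mol for the trifluoromethyl member and of 12.1 kcal/mol for the methoxy member, a gap of 9.6 kcal/mol with the trifluoromethyl member as the lower. At B3LYP-D3(BJ)/def2-TZVP, the trifluoromethyl member has a barrier of 8.2 kcal/mol and the methoxy member one of 17.4 kcal/mol: the trifluoromethyl member has the lower barrier, by 9.2 kcal/mol. Between B3LYP-D3(BJ)/def2-SVP and B3LYP-D3(BJ)/def2-TZVP the two barriers move by +5.7 kcal/mol (the trifluoromethyl member) and +5.3 kcal/mol (the methoxy member); taken as the methoxy member's barrier less the trifluoromethyl member's, the gap is +9.6 kcal/mol at B3LYP-D3(BJ)/def2-SVP and +9.2 kcal/mol at B3LYP-D3(BJ)/def2-TZVP, a move of 0.4 kcal/mol. Taking the counted pairs of the class together, 348 pairs of 443 reactions, a barrier's move has a median size of 5.6 kcal/mol, a gap's move one of 0.5 kcal/mol, and eight of ten gaps move by no more than 1.0 kcal/mol; 252 of the pairs have a gap that is called at B3LYP-D3(BJ)/def2-SVP: at B3LYP-D3(BJ)/def2-TZVP the order is kept in 223 of these, turned round in 2 and too close to call in 27; this pair is among those counted. Should a further pair of this class come up, the gap at B3LYP-D3(BJ)/def2-TZVP is estimated as the gap at B3LYP-D3(BJ)/def2-SVP, plus or minus 1.0 kcal/mol in eight cases of ten; a barrier by itself moves by 5.6 kcal/mol in the median, at least twice as far as a gap (0.5 kcal/mol); the 1.0 kcal/mol comes from the spread of the gaps' moves and says nothing of the error of either level. This pair's own move of the gap, 0.4 kcal/mol, lies within the 1.0 kcal/mol that covers eight cases of ten; the trifluoromethyl member has the lower barrier at B3LYP-D3(BJ)/def2-SVP and at B3LYP-D3(BJ)/def2-TZVP alike: the order holds.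

How often such an estimate holds was counted on some computed cases of the class; for further cases it may hold less often.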